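What the forecaster had in front of it were the structures, the bonds that change, the level and what was asked. It had no number from the calculation. The reaction as drawn is `[CH2:3]=[NH+:7][CH2-:9].C[C:4]#[C:5]c1ccccc1>>C[C:4]1=[C:5](c2ccccc2)[CH2:9][NH:7][CH2:3]1`.

The step drawn here, read from left to right, is a 1,3-dipolar cycloaddition of an azomethine ylide to an alkyne.

Partner A is `[CH2:3]=[NH+:7][CH2-:9]`, which bears C3, N7 and C9, and partner B is `C[C:4]#[C:5]c1ccccc1`, which bears C4 and C5. In partner A, N7 stands between the two carbons C3 and C9, carries a formal positive charge and is joined to C3 by a double bond, while C9 carries a formal negative charge. In partner B, the triple bond C4-C5 has a methyl group on C4 and a phenyl group on C5. Two bonds form, C3-C4 and C9-C5, and these close a five-membered ring of C3, C4, C5, C9 and N7. C4-C5 remains in that ring as a double bond, C3-N7 drops to a single bond, and N7 ends up bearing a hydrogen between two methylene carbons.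

How high should the climb be? The forecaster reasoned that partner A should have high-lying filled orbitals and a small gap to the empty orbitals of the alkyne. It thought that the phenyl group would lower the accepting orbital, which would help. It also thought that the linear alkyne would have to bend, at some cost. The forecaster argued that the complex of the two partners would be held together by electrostatic attraction to the phenyl ring, and that this would add to the barrier counted from it.

How should the two new bonds compare at the saddle point? The forecaster expected them to be unequal. It reasoned that attack on C4 would place negative character on C5, where the phenyl group could spread it. It also thought that C4, with its small methyl group, would be the easier end to reach. On both counts C3-C4 should be the shorter of the two, and C9-C5 should be the longer.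

Where on the path should the transition state lie? Two new sigma bonds in exchange for a pi bond and a delocalised dipole should release a great deal of energy, so the forecaster expected a transition state that resembles the reactants, an early one.

Now the energies. The level is ωB97M-V/def2-TZVP//B3LYP-D3(BJ)/def2-SVP in the gas phase, the energies are given in electronic energy and a barrier is counted from the complex of the two partners, unless something else is named. Along the path the bonds change in one stage, and the transition state between the two ends has a single imaginary frequency of 278i cm-1. The calculation finds a barrier of 8.8 kcal/mol at ωB97M-V/def2-TZVP//B3LYP-D3(BJ)/def2-SVP in the gas phase, in electronic energy, above the complex of the two partners. The blind forecast of 11.0 kcal/mol for the barrier in electronic energy above the complex of the two partners at ωB97M-V/def2-TZVP//B3LYP-D3(BJ)/def2-SVP in the gas phase proved 2.2 kcal/mol too high. Beyond the saddle point, the step closes with a -79.3 kcal/mol reaction energy at ωB97M-V/def2-TZVP//B3LYP-D3(BJ)/def2-SVP in the gas phase, in electronic energy, between the minima at the two ends of the path.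

The next matter is the geometry of the saddle point. At the methyl-bearing end, the optimised structure has C3-C4 at 2.41 Å at the transition state. The forecast of 2.25 Å for C3-C4 proved 0.16 Å too short.

The phenyl-bearing end of the alkyne comes next, with C9-C5 at 2.58 Å. The forecast of 2.45 Å for C9-C5 proved 0.13 Å too short, which counts as a hit.

In the finished ring the calculation has C3-C4 at 1.52 Å at the product end of the path and C9-C5 at 1.53 Å. The motion across the saddle point divides as follows in the computed mode: C3-C4 makes up 66% of the stretching of the two forming bonds in the imaginary mode, and C9-C5 makes up 34% of the stretching of the two forming bonds in the imaginary mode.

There remains the position of the transition state on the path. Charges are IAO charges and bond orders are Wiberg bond orders in the IAO basis, at B3LYP-D3(BJ)/def2-SVP. The two new bonds appear with C3-C4 with a bond order of 0.23 at the transition state and C9-C5 with a bond order of 0.17. Among the bonds already present in the partners stand C3-N7 with a bond order of 1.32, N7-C9 with a bond order of 1.40 and C4-C5 with a bond order of 2.52. C3-C4 has covered 23% of the way to its product bond order, and C9-C5 has covered 17% of the way to its product bond order. The two forming bonds have made 20% of their change in bond order on average, and the structure has a synchronicity of 0.84 at the transition state. The blind forecast that the transition state would be early holds: the transition state is early.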